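Looking at `C[C@H:9]1[CH:6]=[C:1](Cl)[CH2:3][O:8][C:2]1=O>>C/[CH:9]=[CH:6]/[C:1](Cl)=[CH2:3].O=[C:2]=[O:8]`, how high is the barrier, and what does the transition state look like?

A forecaster with only the structures in hand reasoned that the six-membered ring should split into two fragments in one smooth event. As drawn, from left to right, this step is a retro-hetero-Diels-Alder loss of carbon dioxide from a 3,6-dihydro-2-pyranone to a diene.

Let us read the drawing slowly, atom by atom, because everything that comes later rests on it. The ring runs from C9 through C6, C1, C3, O8 and C2 and closes back on C9, which gives six ring atoms. C9 bears the methyl group, C1 bears the chlorine, and C2 is the carbonyl carbon. Two bonds break, C9-C2 and C3-O8. C6-C1 drops to a single bond. C9-C6 rises to a double bond, and C1-C3 rises to a double bond too. O8-C2 rises to a double bond, and C2 ends up as the central carbon of carbon dioxide.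

Now follow the forecaster from that drawing toward a barrier. The forecaster reasoned that two ring bonds would have to stretch a long way before the new double bonds and the linear carbon dioxide paid back the cost. It expected some relief from the departing carbon dioxide and from the conjugation of the diene. The forecaster assumed that the methyl group on C9 and the chlorine on C1 would each ease the barrier slightly. The forecaster judged that the step would remain thermally demanding all the same.

Then it turned to the shape of the saddle point. The forecaster expected the two breaking bonds to differ in length there. It argued that C3-O8 would start out polar and short, and that C2 would already be heading for the linear geometry of carbon dioxide. The forecaster concluded that C9-C2 would be the more stretched of the two, with C3-O8 somewhat less stretched. Both bonds should stand clear of their starting lengths yet short of full separation, so the transition state should sit centrally along the path.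

That is all the drawing can offer, so let us turn to the calculation and take its results one at a time. Energies come first, and one convention applies to them: energies are given in electronic energy at ωB97M-V/def2-TZVP//B3LYP-D3(BJ)/def2-SVP in the gas phase, unless something else is named, and a barrier is counted from the minimum at the reactant end of the path.

For the step as drawn, the calculation arrives at a barrier in electronic energy above the minimum at the reactant end of the path at ωB97M-V/def2-TZVP//B3LYP-D3(BJ)/def2-SVP in the gas phase that comes to 46.4 kcal/mol. The blind forecast of 47.0 kcal/mol for the barrier in electronic energy above the minimum at the reactant end of the path at ωB97M-V/def2-TZVP//B3LYP-D3(BJ)/def2-SVP in the gas phase was 0.6 kcal/mol too high, which counts as a hit.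

Across the whole step, the energy balance stands at a reaction energy of -2.7 kcal/mol in electronic energy between the minima at the two ends of the path at ωB97M-V/def2-TZVP//B3LYP-D3(BJ)/def2-SVP in the gas phase.

Next come the two breaking bonds, one at a time. Take the carbon-carbon bond to the carbonyl carbon. The optimised structures have C9-C2 at 1.53 Å at the reactant end of the path and C9-C2 at 1.83 Å at the transition state. The forecast of 2.30 Å for C9-C2 was 0.47 Å too long.

The carbon-oxygen bond deserves the same treatment. Its computed values are C3-O8 at 1.42 Å at the reactant end of the path and C3-O8 at 2.10 Å at the transition state. The forecast of 2.05 Å for C3-O8 was 0.05 Å too short, which counts as a hit. The guess that C9-C2 would be the more stretched of the two does not hold: C3-O8 is stretched further.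

Lengths alone give only part of the look of the saddle point, so bond orders come in now. For these, by bond order is meant the Wiberg bond order in the IAO basis, by charge the IAO charge, at B3LYP-D3(BJ)/def2-SVP.

Let us begin with the two ends of the carbon-carbon bond. The carbon bearing the methyl group has a charge of -0.16 e on C9 at the reactant end of the path and a charge of -0.15 e on C9 at the transition state. On the carbonyl carbon stand a charge of 0.51 e on C2 at the reactant end of the path and a charge of 0.53 e on C2 at the transition state.

Now go around the ring. Here stand a C9-C6 bond order of 1.30, a C1-C3 bond order of 1.44 and an O8-C2 bond order of 1.52. The double bond of the drawn ring shows a C6-C1 bond order of 1.40. For the two breaking bonds, the bond order of C3-O8 at the transition state, 0.33, is smaller than that of C9-C2, 0.56.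

Turned into progress, C9-C2 has covered 41% of the way to its product bond order at the transition state, and C3-O8 has covered 65% of the way to its product bond order. C3-O8 is further along than C9-C2 at the transition state. The computed structure has a synchronicity of 0.77 at the transition state. On average the two breaking bonds stand at 53% of their change in bond order at the transition state. The blind forecast that the transition state would be central holds: the saddle point is central.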